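`C[C:8]1(C)[C:4](=O)[O:7][C@H:6]1C1CCC1>>C[C:8](C)=[CH:6]C1CCC1.O=[C:4]=[O:7]`

`C[C:8]1(C)[C:4](=O)[O:7][C@@H:6]1c1ccoc1>>C[C:8](C)=[CH:6]c1ccoc1.O=[C:4]=[O:7]`

The two reactions drawn here belong to one class: read from left to right, each is a loss of carbon dioxide from a beta-lactone ([2+2] cycloreversion to an alkene).

The single change between the two structures is the group on C6. In the cyclobutyl member that group is a saturated ring of four carbons; in the 3-furyl member it is a furan ring of five atoms, one of them oxygen, joined through a ring carbon that has no bond to that oxygen. The core shared by both members is a four-membered ring, the beta-lactone. Its atoms run C4, O7, C6, C8 and back to C4: C4 is the carbonyl carbon, O7 the ring oxygen, C8 a carbon bearing two methyl groups, and C6 a carbon bearing one hydrogen and the varied group. In both reactions as drawn, C8-C4 breaks and C6-O7 breaks. C8-C6 rises to a double bond, and O7-C4 rises to a double bond. The varied group therefore stands directly on a reacting atom: C6 is an end of the breaking C6-O7 bond and of the new C8-C6 double bond. The products are carbon dioxide, built from C4, O7 and the carbonyl oxygen, and an alkene in which C8 bears the two methyl groups and C6 bears one hydrogen and the cyclobutyl or 3-furyl group.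

At 1.0 kcal/mol or less a gap counts as too close to call; for either member a barrier is the height above the reactant at its lowest located minimum; the geometries come from the gas phase for both media; the barriers are told in electronic energy, all of them at B3LYP-D3(BJ)/def2-SVP. In the gas phase, the cyclobutyl member has a barrier of 35.5 kcal/mol and the 3-furyl member one of 32.6 kcal/mol; between the two lies a gap of 2.9 kcal/mol, the 3-furyl member being the lower. For the cyclobutyl member the barrier in a conductor-like polarizable continuum model of toluene is 33.8 kcal/mol, for the 3-furyl member it is 29.4 kcal/mol: the two lie 4.4 kcal/mol apart, and the 3-furyl member has the lower barrier. From the gas phase to the conductor-like model of toluene the cyclobutyl member's barrier moves by -1.7 kcal/mol and the 3-furyl member's by -3.2 kcal/mol: the gap (the 3-furyl member's barrier less the cyclobutyl member's) goes from -2.9 kcal/mol to -4.4 kcal/mol and so moves by 1.5 kcal/mol. Across 196 counted pairs of 106 reactions in this class, the median size of a barrier's move is 2.2 kcal/mol, that of a gap's move 0.8 kcal/mol; 1.6 kcal/mol or less holds for eight of ten gaps; of the 151 pairs whose gap is called in the gas phase, the order is kept in the conductor-like model of toluene by 145, turned round by none and too close to call for 6; this pair is among those counted. When a further pair of the class is taken up, carry the gap over from the gas phase to the conductor-like model of toluene unchanged and allow 1.6 kcal/mol, which covers eight cases of ten; a barrier by itself moves by 2.2 kcal/mol in the median, at least twice as far as a gap (0.8 kcal/mol); these numbers are on the change of medium alone, not on how true the continuum model is. Here the gap moves by 1.5 kcal/mol and so lies within the 1.6 kcal/mol that eight of ten keep; the 3-furyl member has the lower barrier in the gas phase and in the conductor-like model of toluene alike: the order holds.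

How often such an estimate holds was counted on some computed cases of the class; for further cases it may hold less often.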